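`c1(C)cc(-c2ccc([c:1]c2OC[CH:7]=[CH2:9])C2(CCCCCC)CC2)cc(C)c1`

To see which bonds have to change at C1, C7 and C9, take the reaction as drawn: `c1(C)cc(-c2ccc([c:1]c2OC[CH:7]=[CH2:9])C2(CCCCCC)CC2)cc(C)c1>>c1c(cc(cc1C)C)-c1c2OC[CH:7][CH2:9][c:1]2c(C2(CCCCCC)CC2)cc1`. One bond has to be made, C9-C1, and nothing has to come off the molecule. C9-C7 falls to a single bond. On the left, C1 is the aryl carbon with the unpaired electron; on the right, that electron sits on C7, and C9 is a ring methylene. Read left to right, the step is a six-membered ring closure by an aryl radical on an allyl group.

Now the neighbours. C1 sits between the carbon that carries the allyl oxygen and the carbon that carries the cyclopropane ring with its hexyl chain. The dimethylphenyl group stands on the other side of the oxygen-bearing carbon. C9 is the methylene end of the alkene, and C7 is the inner carbon, tied through a methylene to the oxygen.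

Two questions go to the calculation. How close do C9 and C1 get at the saddle point? And what length does C9-C7 have there, set beside the reactant and the product?

The reactant has C9-C7 measuring 1.32 Å at the start of the path. The transition state shows C9-C1 measuring 2.33 Å at the saddle, with C9-C7 of length 1.34 Å at the saddle point. The product has C9-C1 measuring 1.51 Å at the end of the path, with C9-C7 at 1.49 Å at the path's end.

That leaves the energy: how high is the climb, and where does the step finish? For the energies, counting starts at the starting minimum, in gas-phase free energy (low modes after Grimme, at 298 K and 1 atm). OrbMol v2 (a neural network potential) produced both energies and geometries. The climb to the transition state comes out as a barrier of 7.3 kcal/mol. On the product side stands a -34.9 kcal/mol reaction energy, from the first minimum to the last. The barrier belongs to one starting conformer. The potential mimics ωB97M-V/def2-TZVPD.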